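`CCC[C:6]1=[C:4](C#N)[C:3](=[O:8])[C:9](=[O:5])[O:2]1>>CCC[C:6]([C:4](C#N)=[C:3]=[O:8])=[O:2].[C-:9]#[O+:5]`

`N#Cc1ccc([C:6]2=[C:4](C#N)[C:3](=[O:8])[C:9](=[O:5])[O:2]2)cc1>>N#Cc1ccc([C:6]([C:4](C#N)=[C:3]=[O:8])=[O:2])cc1.[C-:9]#[O+:5]`

One class holds both reactions shown: taken from left to right as drawn, either one is a loss of carbon monoxide from a furan-2,3-dione to an alpha-oxoketene.

Same in both reactions: the left-hand side is one five-membered ring made of O2, C9, C3, C4 and C6, with a double bond between C4 and C6, a cyano group on C4, carbonyl oxygen O8 on C3 and carbonyl oxygen O5 on C9. The right-hand side is two molecules. One is carbon monoxide, built from C9 and O5. The other is an open chain: C6 is now a ketone carbon carrying O2, and C4, with its cyano group, links C6 to the ketene carbon C3 and its O8.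

Gone on the right: O2-C9 breaks and C9-C3 breaks, and those two are the only connections lost. No pair of atoms gets a connection it lacked on the left; the rest is bond multiplicity. O2-C6 rises to a double bond, C3-C4 rises to a double bond, and C4-C6 drops to a single bond. C9-O5, double on the left, is drawn triple on the right, with a formal minus on C9 and a formal plus on O5.

The one changed group sits on C6 on both sides: a propyl group in the propyl member, a 4-cyanophenyl group in the 4-cyanophenyl member, joined through a phenyl ring carbon. That puts it directly on an atom whose bonds change, next to O2 and C4. The cyano group of the 4-cyanophenyl group stands at the ring position opposite that join.

Right-hand side less left-hand side, taken between the separate, relaxed molecules of the two sides: that is either member's reaction energy; which member has the lower, that is the more negative, reaction energy is said only for differences above 1.0 kcal/mol; the reaction energies compared are electronic ones, from the single level B3LYP-D3(BJ)/def2-SVP; reactants and products keep their gas-phase structures, and the solvent model is applied to these in a single-point calculation.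

In the gas phase the propyl member shows a reaction energy of 23.2 kcal/mol, the 4-cyanophenyl member one of 25.8 kcal/mol: the propyl member is lower in reaction energy by 2.6 kcal/mol.

The propyl member's reaction energy in a conductor-like polarizable continuum model of toluene amounts to 24.6 kcal/mol, the 4-cyanophenyl member's to 26.8 kcal/mol; the propyl member's reaction energy is the lower of the two, by 2.2 kcal/mol.

Run the 4-cyanophenyl member's reaction forwards and the propyl member's backwards, on paper: the energy of that exchange is the 4-cyanophenyl member's reaction energy less the propyl member's.

The shifts from the gas phase to the conductor-like model of toluene are +1.4 kcal/mol (the propyl member) and +1.0 kcal/mol (the 4-cyanophenyl member): the difference goes from +2.6 kcal/mol to +2.2 kcal/mol, a change of 0.4 kcal/mol.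

The count for this class covers 387 pairs built from 281 reactions: a reaction energy shifts by 1.0 kcal/mol in the median, a difference by 0.2 kcal/mol (sizes only); eight in ten differences change by 0.5 kcal/mol at most; a lower member can be named in the gas phase in 227 pairs: in the conductor-like model of toluene the same member is lower in 221, the other in none, and the call is too close in 6; the pairs counted for the class include this pair.

If a further pair from the class is to be judged, take the difference as it stands in the gas phase and use that value in the conductor-like model of toluene: eight pairs out of ten stay within 0.5 kcal/mol; the ranking is kept in 221 of 227 ranked pairs; a difference changes by 0.2 kcal/mol in the median, a reaction energy on its own shifts by 1.0 kcal/mol: at least twice as much; what is measured is the change of medium, not the error of the continuum model.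

For this pair the rule is off by 0.4 kcal/mol, a miss within the 0.5 kcal/mol that covers eight pairs in ten; and the propyl member keeps the lower reaction energy from the gas phase to the conductor-like model of toluene.

How often such an estimate holds was counted on some computed cases of the class; for further cases it may hold less often.

B3LYP-D3(BJ)/def2-SVP puts the gas-phase reaction energies too high: on the same geometries ωB97M-V/def2-TZVP gives +15.4 kcal/mol for the propyl member and +16.0 kcal/mol for the 4-cyanophenyl member. By those values the two reaction energies are too close to rank. In toluene, by the same solvent shifts as above, they become +16.8 kcal/mol for the propyl member and +17.0 kcal/mol for the 4-cyanophenyl member, so there the two reaction energies are too close to rank.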